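Start with what sits on the reacting atoms, and read it off the drawing: `CO/[CH:3]=[CH:7]\[CH:4]=[CH2:2].N#C[C:6]#[C:1]C#N>>CO[C@H:3]1[CH:7]=[CH:4][CH2:2][C:6](C#N)=[C:1]1C#N`. As drawn, from left to right, this step is a Diels-Alder reaction with an alkyne as the dienophile.

What do you see at the two ends of the diene? C3 carries a methoxy group and a hydrogen, while C2 is a methylene end. Its double bonds are C7-C3 and C2-C4, and a single bond, C4-C7, joins them. And the alkyne? A triple bond joins C6 and C1, and each of these carbons carries a cyano group.

Which bonds are new on the product side? You get two: C2-C6 forms, and C3-C1 forms. Which bonds are gone? No bond breaks outright, but C7-C3 drops to a single bond and C2-C4 drops to a single bond. C4-C7 rises to a double bond, and C6-C1 goes from triple to double.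

What do you have on the right of the arrow? A single molecule, with a ring of six carbons. C3 now bears four different groups and is drawn with one configuration: methoxy, hydrogen, C7 and C1. Its neighbour C1 bears a cyano group. C2 is now a ring methylene between C4 and C6.

Both levels are run on one set of geometries, from B3LYP-D3(BJ)/def2-SVP; a reaction energy is the difference between the separate, relaxed molecules of the two sides; the energies are electronic, in the gas phase. This step's reaction energy is -62.0 kcal/mol at M06-2X/def2-TZVP and -66.2 kcal/mol at ωB97M-V/def2-TZVP; the shift is -4.2 kcal/mol. Over 393 counted steps of this class, the shift has its median at -3.6 kcal/mol; -4.7 kcal/mol to -2.4 kcal/mol holds eight of ten; among those counted, this step lies inside that span. Given a further step of the class, take 3.6 kcal/mol off its reaction energy at M06-2X/def2-TZVP to estimate the one at ωB97M-V/def2-TZVP; 1.2 kcal/mol is the margin (how far that span reaches from its median); what the margin covers is the shift's spread among the counted steps, not the error of either level. On this step: -62.0 kcal/mol less 3.6 kcal/mol gives -65.6 kcal/mol; the value computed at ωB97M-V/def2-TZVP is -66.2 kcal/mol, 0.6 kcal/mol away, inside the margin; the rule aside, 4.2 kcal/mol separates the value at M06-2X/def2-TZVP from the value at ωB97M-V/def2-TZVP.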